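`COC(=O)[C:5]1=[C:1](C)[CH2:4][S@:9](=O)[O:2][CH2:8]1>>COC(=O)[C:5]([C:1](C)=[CH2:4])=[CH2:8].O=[S:9]=[O:2]`

`C[C:1]1=[C:5](c2ncco2)[CH2:8][O:2][S@:9](=O)[CH2:4]1>>C[C:1]([C:5](c1ncco1)=[CH2:8])=[CH2:4].O=[S:9]=[O:2]`

The two reactions shown share their class: either one, taken from left to right as drawn, is a retro-hetero-Diels-Alder loss of sulfur dioxide from a sultine to a diene.

Same in both reactions: the left-hand side is one sultine, a six-membered ring running C5, C1, C4, S9, O2, C8 and back to C5, with a C1-C5 double bond, a methyl group on C1 and an oxygen outside the ring on S9. The right-hand side is two separate molecules: an open-chain diene with C4, C1, C5 and C8 in a row, and sulfur dioxide, which holds S9, O2 and that outer oxygen. Two ring bonds break, C4-S9 and C8-O2. C4-C1 rises to a double bond, C5-C8 rises to a double bond, and O2-S9 rises to a double bond. C1-C5 drops to a single bond.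

The one group that differs sits on C5. In the methoxycarbonyl member it is the ester group, joined through its carbonyl carbon. In the oxazol-2-yl member it is an oxazole ring, joined through the carbon between its nitrogen and oxygen. On each side the group stands directly on an atom whose bonds change: C5 has its double bond to C1 on the left and to C8 on the right.

For both members the reaction energy is taken between the separate, relaxed molecules of the two sides, right-hand side less left-hand side; reactants and products keep the structures optimised at B3LYP-D3(BJ)/def2-SVP, at whichever level their energy is computed; lower means more negative or less positive, and a lower member is named only where the two differ by more than 1.0 kcal/mol; the reaction energies compared are electronic ones, for the gas phase.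

At B3LYP-D3(BJ)/def2-SVP the reaction energy of the methoxycarbonyl member is 16.9 kcal/mol and that of the oxazol-2-yl member 18.5 kcal/mol; the two differ by 1.6 kcal/mol, with the methoxycarbonyl member the lower.

At B3LYP-D3(BJ)/def2-TZVP the methoxycarbonyl member shows a reaction energy of 7.4 kcal/mol, the oxazol-2-yl member one of 7.5 kcal/mol, 0.1 kcal/mol from each other: no lower member is named.

The difference, the oxazol-2-yl member's reaction energy less the methoxycarbonyl member's, is what a formal exchange would cost or give: the oxazol-2-yl member's reaction forwards together with the methoxycarbonyl member's backwards.

The step from B3LYP-D3(BJ)/def2-SVP to B3LYP-D3(BJ)/def2-TZVP changes the reaction energy of the methoxycarbonyl member by -9.5 kcal/mol and that of the oxazol-2-yl member by -11.0 kcal/mol: the difference goes from +1.6 kcal/mol to +0.1 kcal/mol, a change of 1.5 kcal/mol.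

From 266 reactions of this class 306 pairs were formed and counted: the median shift of a reaction energy is 10.7 kcal/mol in size, the median change of a difference 0.3 kcal/mol; eight in ten differences change by 0.9 kcal/mol or less; a lower member can be named at B3LYP-D3(BJ)/def2-SVP in 159 pairs: at B3LYP-D3(BJ)/def2-TZVP the same member is lower in 130, the other in none, and the call is too close in 29; this pair was itself counted for the class.

Looking ahead to the next pair of this class, the difference at B3LYP-D3(BJ)/def2-SVP serves as the estimate at B3LYP-D3(BJ)/def2-TZVP, to within 0.9 kcal/mol eight times out of ten; the ranking is kept in 130 of 159 ranked pairs; single reaction energies are shifted at least twice as much, 10.7 kcal/mol against 0.3 kcal/mol in the median; whether either level is right in itself, these counts do not say.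

Carried over unchanged, this pair's difference would be off by 1.5 kcal/mol, outside the 0.9 kcal/mol allowed; the methoxycarbonyl member lies lower at B3LYP-D3(BJ)/def2-SVP, while at B3LYP-D3(BJ)/def2-TZVP no lower member can be named.

How often such an estimate holds was counted on some computed cases of the class; for further cases it may hold less often.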